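How far apart do two calculations put the barrier of this step, `CC(=O)[N:7]=[S@@:2](c1cccc(C#N)c1)[CH2:3][CH:1]=[CH2:5]>>CC(=O)[N:7]([CH2:5][CH:1]=[CH2:3])[S:2]c1cccc(C#N)c1`?

Start with the two bonds that the drawing changes: C5-N7 has to form and C3-S2 has to break. The step drawn here, read from left to right, is a [2,3] rearrangement of an allyl sulfilimine to an N-allyl sulfenamide.

The reactant, `[CH2:5]=[CH:1][CH2:3][S@@:2](=[N:7]C(C)=O)c1cccc(C#N)c1`, carries three groups on its sulfur S2: a benzene ring, the allyl chain through C3, and N7 through a double bond. The drawing gives S2 a defined configuration. The benzene ring bears a cyano group meta to the sulfur. N7 carries an acetyl group, with the carbonyl carbon bonded directly to N7. The allyl chain runs from the methylene carbon C3, bonded to S2, to C1, which bears one hydrogen, and on to the terminal methylene carbon C5, joined to C1 by a double bond. N7 and C5 are the two ends of the five-atom chain N7, S2, C3, C1, C5.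

In the product, `[CH2:3]=[CH:1][CH2:5][N:7]([S:2]c1cccc(C#N)c1)C(C)=O`, N7 has three single bonds: to the acetyl carbon, to S2 and to C5. C5-C1 drops to a single bond and C1-C3 rises to a double bond, which makes C3 the new terminal methylene carbon of an allyl group held on nitrogen through C5. The sulfur now has two single bonds, one to nitrogen and one to the benzene ring, and is drawn with no configuration.

Geometries from B3LYP-D3(BJ)/def2-SVP; on them electronic energies in the gas phase, barriers from the reactant at its lowest located minimum. This step's barrier is 11.4 kcal/mol at B3LYP-D3(BJ)/def2-SVP and 14.4 kcal/mol at B3LYP-D3(BJ)/def2-TZVP: it moves by +3.0 kcal/mol. The moves of 70 steps computed alike in its class have the median +3.6 kcal/mol; eight of ten are found in the span from +2.7 kcal/mol to +4.5 kcal/mol: this step lies inside that span. The barrier at B3LYP-D3(BJ)/def2-TZVP of a next step computed alike is estimated by its barrier at B3LYP-D3(BJ)/def2-SVP with the class's median added, give or take 0.9 kcal/mol: the sum lay that near in eight of ten or more of the steps counted. Two distances for this step: 3.0 kcal/mol between its barriers at B3LYP-D3(BJ)/def2-SVP and at B3LYP-D3(BJ)/def2-TZVP as they stand, 0.6 kcal/mol once the median is added (15.0 kcal/mol): the latter is within the allowance. This step belongs to the 70 steps counted. B3LYP-D3(BJ)/def2-TZVP puts this step's barrier too low: on the same geometries ωB97M-V/def2-TZVP gives 21.4 kcal/mol.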